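For the step `C[Si](C)(C)CC[CH2:4][c:3]1[n:1][o:8][c:2](=O)[o:5]1>>C[Si](C)(C)CC[CH2:4][N:1]=[C:3]=[O:5].O=[C:2]=[O:8]`, how far along its path does the saddle point lie, and how does that place stand among the steps of its class and beside their reaction energies?

The bond to be made is C4-N1; the bonds to be broken are C4-C3, N1-O8 and C2-O5. The reactant `C[Si](C)(C)CCCc1noc(=O)o1` is a dioxazolone that carries an alkyl chain ending in silicon, and the products are the isocyanate `C[Si](C)(C)CCCN=C=O` and carbon dioxide `O=C=O`. The step drawn here, read from left to right, is a loss of carbon dioxide from a dioxazolone to an isocyanate (the Lossen type).

The reactant holds a five-membered ring of two carbons, two oxygens and one nitrogen. Going round that ring, C3 is joined to N1, N1 to O8, O8 to C2, C2 to O5 and O5 back to C3. C2 also carries a carbonyl oxygen outside the ring; this oxygen bears no label and stays on C2 from one end of the step to the other. C3 carries the one substituent of the ring, the chain that starts at C4. C4 is a methylene carbon with two hydrogens, and two further methylene groups lead from it to a silicon atom with three methyl groups, so the chain ends in a trimethylsilyl group. Three methylene groups thus stand between the silicon and C3. N1, O5 and O8 carry nothing beyond their two ring neighbours, and no atom bears a formal charge.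

In the step, C4 exchanges C3 for N1 as its partner, so the chain ends up on nitrogen. C4-C3 breaks and C4-N1 forms. N1-O8 breaks and C2-O5 breaks, so the ring opens at two places and falls into two parts. One part is C2 with its carbonyl oxygen and O8: O8-C2 rises to a double bond, and C2 stands between two doubly bonded oxygens in carbon dioxide. The other part holds N1, C3 and O5: C3-O5 rises to a double bond, C3 stays joined to N1, and its neighbours in the isocyanate are these two atoms alone. C4 is now the one substituent on N1. No bond in the chain beyond C4 changes, and neither product holds a ring.

Counted from the minimum at the reactant end of the path, the energies are electronic, at B3LYP-D3(BJ)/def2-SVP in the gas phase; how far a bond has come is measured by the share made of its change in Wiberg bond order from end to end of the path. 38.2 kcal/mol up to the saddle point, -44.6 kcal/mol from end to end of the path. The saddle point in numbers: C4-N1 2.21 Å (bond order 0.15), C4-C3 1.57 Å (bond order 0.82), N1-O8 1.94 Å (bond order 0.34) and C2-O5 2.17 Å (bond order 0.18). There the four forming and breaking bonds have come 45% of their way on the mean; in its class, 65 steps computed alike, the median is 45% and eight of ten lie between 44% and 46%: this step lies at that median. Of these steps the half with a reaction energy of -46.0 kcal/mol or under has its saddle points at a median of 45%, the other half at 46%: within a point of each other: in this class the two halves do not part; this step is of the less downhill half. From class to class: of the 87 classes computed alike, the third whose median reaction energies are the most downhill (-107.9 kcal/mol to -31.5 kcal/mol) has its classes' saddle points at a median of 27%, the middle third 39%, the third at the uphill end (-9.5 kcal/mol to +39.7 kcal/mol) 51%; this step's class, at -46.0 kcal/mol, is of the first third; for related steps textbooks know this direction, the more downhill the earlier the saddle point, as the Hammond postulate. A next step of this step's class has one point to allow for around the class's median: eight of ten or more of its steps keep within that.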